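`C/[CH:3]=[CH:4]/[CH-:5][N+:9]#[C:1]c1ccc(Br)cc1`

Notes on one ring closure. Groups at the reacting atoms: C3 carries a methyl group and one hydrogen, C1 carries a phenyl ring with bromine para to it, and C5 carries one hydrogen and the formal negative charge, right next to N9 with the formal positive charge. The step as drawn: `C/[CH:3]=[CH:4]/[CH-:5][N+:9]#[C:1]c1ccc(Br)cc1>>C[C@@H:3]1[CH:4]=[CH:5][N:9]=[C:1]1c1ccc(Br)cc1`. As drawn, from left to right, this step is a 1,5-electrocyclisation of a C-vinyl nitrile ylide.

The reactant is an open chain running C3, C4, C5, N9, C1, with a carbon-carbon double bond at one end and a carbon-nitrogen triple bond at the other. The one new sigma bond is C1-C3, and it joins the two ends of that chain. C4-C3 drops to a single bond, and C5-C4 rises to a double bond. The product is a neutral five-membered ring made of C1, C3, C4, C5 and N9, with no formal charges left on it. In that ring C1 bears the bromophenyl ring and a carbon-nitrogen double bond, and C3 is a stereocentre bearing the methyl group.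

On geometries from B3LYP-D3(BJ)/def2-SVP throughout: electronic energies in the gas phase, with barriers from the reactant at its lowest located minimum. From B3LYP/def2-SVP to B3LYP-D3(BJ)/def2-SVP this step's barrier goes from 14.5 kcal/mol to 12.0 kcal/mol: by -2.5 kcal/mol. In its class the 145 steps computed alike have a median move of -1.1 kcal/mol; eight of ten of those steps lie between -2.5 kcal/mol and -0.3 kcal/mol: this step lies at the lower edge of that span. A median move of -1.1 kcal/mol is less than the scatter around it: the allowance counts for more than the median; the B3LYP-D3(BJ)/def2-SVP barrier of a next step computed alike is estimated from its B3LYP/def2-SVP barrier by adding the class's median, and 1.4 kcal/mol is the allowance: for eight of ten or more of the counted steps the allowance was enough. Before anything is added, this step's two barriers stand 2.5 kcal/mol apart; once the median is added the distance is 1.4 kcal/mol (the sum: 13.4 kcal/mol): within the allowance. This step is itself among the 145 steps counted.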